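A forecaster would first ask which atoms of the two molecules end up joined. The drawn reaction answers that: `C[N:2]=[N+:6]=[N-:8].C/[CH:1]=[CH:7]\[N+](=O)[O-]>>C[N:2]1[N:6]=[N:8][C@H:7]([N+](=O)[O-])[C@@H:1]1C`. As drawn, from left to right, this step is a 1,3-dipolar cycloaddition of an azide to an alkene. Partner A is `C[N:2]=[N+:6]=[N-:8]`, which bears N2, N6 and N8, and partner B is `C/[CH:1]=[CH:7]\[N+](=O)[O-]`, which bears C1 and C7. In the drawing, N2 carries a methyl group, N6 stands in the middle of the chain with the formal positive charge, and N8 is the terminal nitrogen with the formal negative charge. The double bond of partner B joins C1, which bears a methyl group, to C7, which bears the nitro group. The new bonds are N2-C1 and N8-C7, and a ring of five atoms closes from N2, N6, N8, C7 and C1.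

From the structures one would expect the nitro group to pull down the empty orbital of partner B. The forecaster reasoned that the main interaction should run from the filled orbital of partner A into that empty orbital. It mistook N8 for the more nucleophilic end of the azide, which is in fact the substituted nitrogen, N2. It mistakenly expected C7 to take on partial positive character beside the nitro group, which in fact makes the far carbon, C1, the electrophilic one. On those mistaken premises, the two new bonds should form unevenly at the transition state, with N8-C7 the shorter. The forecaster pictured N8-C7 as a short contact and N2-C1 as a clearly longer one. Both forming bonds should still be long next to their final lengths, and the forecaster reasoned that bond formation would be underway at both ends. It concluded that the transition state would be central. The forecaster thought the nitro group would ease the barrier of the addition. It expected the methyl group on C1 to work against that easing. It reasoned that the loss of entropy should add to the free energy of activation above the complex of the two partners.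

The calculation takes up these questions one at a time. Along the path the bonds change in one stage. Geometry is the next subject. The optimised structure has N2-C1 at 2.06 Å at the transition state. The forecast of 2.30 Å for N2-C1 proved 0.24 Å too long. At the carbon bearing the nitro group, the same structure shows N8-C7 at 2.20 Å. The forecast of 2.05 Å for N8-C7 proved 0.15 Å too short, which counts as a hit. N8-C7 at the transition state, 2.20 Å, is longer than N2-C1, 2.06 Å. The forecast that N8-C7 would be the shorter forming bond does not hold. At the close of the path, the ring holds N2-C1 at 1.46 Å at the product end of the path and N8-C7 at 1.46 Å.

How far have the bonds come at the saddle point? By bond order is meant the Wiberg bond order in the IAO basis, by charge the IAO charge, at B3LYP-D3(BJ)/def2-SVP. The forming bonds carry a bond order of 0.38 for N2-C1 at the transition state and a bond order of 0.32 for N8-C7. Inside the two partners, the calculation has a bond order of 1.42 for N2-N6, a bond order of 2.13 for N6-N8 and a bond order of 1.45 for C1-C7. N2-C1 has made 40% of its change in bond order, and N8-C7 has made 32% of its change in bond order. The two forming bonds have made 36% of their change in bond order on average. As to the look of the saddle point, the blind forecast that the transition state would be central does not hold: the saddle point is early.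

Charge is the subject that comes next. The path starts with -0.29 e on N2 at the reactant end of the path and -0.21 e on N8. The saddle point has -0.18 e on N2 at the transition state and -0.14 e on N8. Partner A has given up 0.05 e of charge at the transition state, and partner B has taken up 0.05 e of charge at the transition state. Turning to the frontier orbitals of the separate molecules, partner A has the HOMO of partner A at -7.0 eV at B3LYP-D3(BJ)/def2-SVP and the LUMO of partner A at -0.8 eV at B3LYP-D3(BJ)/def2-SVP. Partner B has the HOMO of partner B at -8.0 eV at B3LYP-D3(BJ)/def2-SVP and the LUMO of partner B at -2.5 eV at B3LYP-D3(BJ)/def2-SVP. The gap from the HOMO of partner A to the LUMO of partner B at B3LYP-D3(BJ)/def2-SVP, 4.6 eV, is smaller than the gap from the HOMO of partner B to the LUMO of partner A at B3LYP-D3(BJ)/def2-SVP, 7.2 eV.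

Energy is the last subject. The level is ωB97M-V/def2-TZVP//B3LYP-D3(BJ)/def2-SVP in the gas phase, the energies are given in free energy (low modes after Grimme, 1 M) and a barrier is counted from the complex of the two partners, unless something else is named. Across the whole step, the computed result is a reaction energy of -20.1 kcal/mol at ωB97M-V/def2-TZVP//B3LYP-D3(BJ)/def2-SVP in the gas phase, in free energy (low modes after Grimme, 1 M), between the minima at the two ends of the path. The shape of the saddle point has its price in each molecule. The electronic distortion energy of partner A at B3LYP-D3(BJ)/def2-SVP in the gas phase, 19.8 kcal/mol, is larger than that of partner B, 8.9 kcal/mol. Against these costs stands an electronic interaction energy of -17.2 kcal/mol between the two distorted partners at the transition state at B3LYP-D3(BJ)/def2-SVP in the gas phase. The first figure for the climb is an 11.6 kcal/mol barrier at B3LYP-D3(BJ)/def2-SVP in the gas phase, in electronic energy, above the separated molecules. The calculation then arrives at a 24.4 kcal/mol barrier at ωB97M-V/def2-TZVP//B3LYP-D3(BJ)/def2-SVP in the gas phase, in free energy (low modes after Grimme, 1 M), above the complex of the two partners. The blind forecast of 22.0 kcal/mol for the barrier in free energy (low modes after Grimme, 1 M) above the complex of the two partners at ωB97M-V/def2-TZVP//B3LYP-D3(BJ)/def2-SVP in the gas phase proved 2.4 kcal/mol too low.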